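`CC[C:3](=[C:4]=[O:1])[C:8](C)=[O:10].C[C:9]#[CH:7]>>CC[c:3]1[c:4](=[O:1])[c:9](C)[cH:7][o:10][c:8]1C`

`CC[C:3](=[C:4]=[O:1])[C:8](C)=[O:10].CO[C:9]#[CH:7]>>CC[c:3]1[c:4](=[O:1])[c:9](OC)[cH:7][o:10][c:8]1C`

Taken from left to right as drawn, the one reaction is a [4+2] cycloaddition of an alpha-oxoketene with an alkyne to a 4H-pyran-4-one and so is the other.

One group separates the two drawings: the methyl member has a methyl group on C9 of the alkyne, and the methoxy member has a methoxy group there, attached through its oxygen. The left-hand side of each reaction holds two separate molecules. One is the same alpha-oxoketene in both, with C3 double-bonded to C4 and singly bonded to C8, and with C8 carrying the ketone oxygen O10. The other is a terminal alkyne, with C9 triple-bonded to C7 and a hydrogen on C7. The right-hand side of each reaction is a single molecule, a six-membered ring with one oxygen in it. Going round that ring, the atoms are O10, C7, C9, C4, C3 and C8. Two bonds are new on the right-hand side: O10-C7 and C4-C9. No bonded pair of atoms on the left-hand side ends up unbonded. C3-C4 drops to a single bond, and so does O10-C8. C8-C3 rises to a double bond, and C7-C9 drops from a triple to a double bond. On both sides the changed group sits directly on C9, an atom whose bonds change. On the right-hand side, C9 is a ring carbon bonded to C4 and C7.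

A difference of 1.0 kcal/mol or less is too close to call; above that, the lower reaction energy is the more negative or less positive one; one definition serves both members: right-hand side less left-hand side, taken between the separate, relaxed molecules of the two sides; neither the kind of energy nor the medium changes: each number is an electronic reaction energy in the gas phase; at neither level is a structure relaxed again: reactants and products stand as optimised at B3LYP-D3(BJ)/def2-SVP.

At B3LYP/def2-SVP, -57.4 kcal/mol is computed as the reaction energy of the methyl member, -61.1 kcal/mol as that of the methoxy member: the methoxy member is lower in reaction energy by 3.7 kcal/mol.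

The methyl member has a reaction energy of -63.8 kcal/mol at B3LYP-D3(BJ)/def2-SVP, the methoxy member one of -67.4 kcal/mol: the methoxy member is lower in reaction energy by 3.6 kcal/mol.

On paper, the methoxy member's reaction forwards and the methyl member's backwards add up to an exchange, whose energy is the methoxy member's reaction energy less the methyl member's.

Between B3LYP/def2-SVP and B3LYP-D3(BJ)/def2-SVP the shifts in reaction energy are -6.4 kcal/mol for the methyl member, -6.3 kcal/mol for the methoxy member; the difference between the two changes by 0.1 kcal/mol, from -3.7 kcal/mol to -3.6 kcal/mol.

From 229 reactions of this class 333 pairs were formed and counted: one reaction energy shifts by 6.0 kcal/mol and a pair's difference by 0.3 kcal/mol (median sizes); in eight pairs out of ten the difference changes by 0.9 kcal/mol at most; for the 228 pairs that can be ranked at B3LYP/def2-SVP, the ranking at B3LYP-D3(BJ)/def2-SVP is the same in 212, reversed in none and too close to call in 16; this pair was itself counted.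

If a further pair from the class is to be judged, take the difference at B3LYP-D3(BJ)/def2-SVP to be its value at B3LYP/def2-SVP: within 0.9 kcal/mol of that value eight times out of ten; the ranking is kept in 212 of 228 ranked pairs; one reaction energy alone shifts by 6.0 kcal/mol in the median, at least double the 0.3 kcal/mol of a difference; what is measured is the change of level, not the error of either level.

This pair: a change of 0.1 kcal/mol in the difference, within the 0.9 kcal/mol that covers eight pairs in ten; and the methoxy member keeps the lower reaction energy from B3LYP/def2-SVP to B3LYP-D3(BJ)/def2-SVP.

How often such an estimate holds was counted on some computed cases of the class; for further cases it may hold less often.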